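`CC(C)[C:1](=[O:8])[N:2](C)[Si:4](C)(C)C>>CC(C)/[C:1]([O:8][Si:4](C)(C)C)=[N:2]\C`

`C[N:2]([CH:1]=[O:8])[Si:4](C)(C)C>>C/[N:2]=[CH:1]/[O:8][Si:4](C)(C)C`

Read from left to right, both reactions drawn here are of one class: each is a 1,3-shift of a silyl group from nitrogen to oxygen.

The single change between the two structures is the group on C1: the isopropyl member carries an isopropyl group there, and the hydrogen member carries a hydrogen atom. Everything else is drawn alike. Each reactant is a silylated amide. C1 is the carbonyl carbon, double-bonded to O8 and single-bonded to N2, and N2 holds a methyl group and the trimethylsilyl group, attached through Si4. In both members Si4-O8 forms and Si4-N2 breaks. N2-C1 rises to a double bond, and C1-O8 drops to a single bond. The changed group stands on C1, the atom shared by those last two bonds. It is one atom away from N2 and O8, the two atoms that trade the silicon, and C1 itself has no bond to Si4 on either side of the arrow. Each product is a silyl imidate: C1 is now double-bonded to N2, which keeps its methyl group, and single-bonded to O8, which holds the trimethylsilyl group.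

The geometries come from the gas phase for both media; the zero of both barriers is the reactant at its lowest located minimum; all barriers here are electronic energies from one level, B3LYP-D3(BJ)/def2-SVP; at 1.0 kcal/mol or less a gap counts as too close to call.

The barriers in the gas phase are 17.0 kcal/mol for the isopropyl member and 21.4 kcal/mol for the hydrogen member; the isopropyl member's is the lower by 4.4 kcal/mol.

For the isopropyl member the barrier in a conductor-like polarizable continuum model of toluene is 17.5 kcal/mol, for the hydrogen member it is 22.0 kcal/mol: the isopropyl member has the lower barrier, by 4.5 kcal/mol.

The barriers move by +0.5 kcal/mol for the isopropyl member and by +0.6 kcal/mol for the hydrogen member between the gas phase and the conductor-like model of toluene; with its sign, as the hydrogen member's barrier less the isopropyl member's, the gap reads +4.4 kcal/mol and then +4.5 kcal/mol: a move of 0.1 kcal/mol.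

Across 244 counted pairs of 171 reactions in this class, by size, the median move is 0.4 kcal/mol for a barrier and 0.1 kcal/mol for a gap, and eight gaps of ten move by 0.3 kcal/mol or less; the order that is called in the gas phase, in 162 pairs, stands in the conductor-like model of toluene in 155, is turned round in none and is too close to call in 7; the count takes in this pair too.

For a further pair of this class, what the gap is in the gas phase serves as the estimate in the conductor-like model of toluene, and eight of ten stay within 0.3 kcal/mol of that; against a gap's 0.1 kcal/mol, a barrier's own median move is 0.4 kcal/mol: twice as much or more; these numbers leave aside how near the continuum model comes to the truth.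

This pair's own move of the gap, 0.1 kcal/mol, lies within the 0.3 kcal/mol that covers eight cases of ten; the isopropyl member has the lower barrier in the gas phase and in the conductor-like model of toluene alike: the order holds.

How often such an estimate holds was counted on some computed cases of the class; for further cases it may hold less often.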